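One group is changed, and only one. In `C[C:1]([CH3:6])=[C:5](C)[C:2](=[O:7])c1ccccc1` the carbonyl carbon C2 bears a phenyl group; in `C[C:1]([CH3:6])=[C:5](C)[C:2](=[O:7])C(C)C` the same carbon bears an isopropyl group. The rest of the two molecules is alike. C2 is doubly bonded to O7 and singly bonded to C5, C5 carries a methyl group and is doubly bonded to C1, and C1 carries two methyl groups, one of which is the C6 methyl group that holds H6.

What happens to these atoms can be read off the drawn reaction of the phenyl member: `C[C:1]([CH3:6])=[C:5](C)[C:2](c1ccccc1)=[O:7]>>C[C:1](=[CH2:6])/[C:5](C)=[C:2](/c1ccccc1)[OH:7]`. H6 moves from C6 to O7, across the chain C6, C1, C5, C2, O7. H6-C6 breaks and H6-O7 forms. C6-C1 rises to a double bond, C1-C5 drops to a single bond, C5-C2 rises to a double bond and C2-O7 drops to a single bond. The isopropyl member carries the same labels on the same atoms. The varied group stands on C2. C2 is bonded to H6 at neither end of the step, yet two of its own bonds change, and it is next to O7, the atom that receives H6.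

What does this one change do to the barrier? The level is ωB97M-V/def2-TZVP//B3LYP-D3(BJ)/def2-SVP in the gas phase, the energies are given in electronic energy and a barrier is counted from the reactant at its lowest located minimum, unless something else is named. In the calculation, from the isopropyl member to the phenyl member the barrier in electronic energy above the reactant at its lowest located minimum at ωB97M-V/def2-TZVP//B3LYP-D3(BJ)/def2-SVP in the gas phase goes up by 2.6 kcal/mol, from 29.6 kcal/mol to 32.2 kcal/mol.

What does the transition state look like beside the varied group? O7 stands next to C2. The bond to ask about is H6-O7, then H6-C6 at the other end of the chain. By bond order is meant the Wiberg bond order in the IAO basis, at B3LYP-D3(BJ)/def2-SVP. At the transition state of the phenyl member, H6-C6 and H6-O7 are about equally far along. The isopropyl member comes next: H6-C6 and H6-O7 are about equally far along at the transition state of the isopropyl member.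

How do the two members stand side by side in these bonds? The two members are about the same in the mean share of their change in bond order that the two forming and breaking bonds have made, the share of its change in bond order that H6-O7 has made, the share of its change in bond order that H6-C6 has made and the synchronicity, all at the transition state. And where on the path does the saddle point lie? The transition state is central in both members.

Where does the step end? The phenyl member arrives at `[CH2:6]=[C:1](C)/[C:5](C)=[C:2](\[OH:7])c1ccccc1` and the isopropyl member at `[CH2:6]=[C:1](C)/[C:5](C)=[C:2](\[OH:7])C(C)C`, each with a hydroxyl group on C2 and a carbon-carbon double bond at C6. For these two products, the reaction energy in electronic energy between the reactant and the product, each at its lowest located minimum at ωB97M-V/def2-TZVP//B3LYP-D3(BJ)/def2-SVP in the gas phase for the isopropyl member, 9.9 kcal/mol, and that for the phenyl member, 10.8 kcal/mol, are about the same.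

How do the two barriers stand at the level of the geometries? The barrier in electronic energy above the reactant at its lowest located minimum at B3LYP-D3(BJ)/def2-SVP in the gas phase for the phenyl member, 28.2 kcal/mol, is higher than that for the isopropyl member, 26.1 kcal/mol.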